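Which bonds have to be made and which broken in this step, `C[N:4]([NH:2]N)[CH2:1][CH:8]=O>>C[N:4]=[CH2:1].N[NH:2][CH:8]=O`? Steps of two public data sets, computed anew, with the same pattern of forming, breaking and order-changing bonds between the same elements make up its class. You need one bond made, N2-C8, and two broken, C1-C8 and N4-N2.

Now read the reactant with me, atom by atom. What is it? An open chain of three nitrogens with an aldehyde on a side arm. N4 stands at one end of that chain, N2 in the middle, and an unlabelled amino nitrogen at the far end. What does N4 carry? A methyl group, N2 and the methylene carbon C1. And N2? One hydrogen and the amino group. C1 bears two hydrogens and is joined to C8, the carbon of the aldehyde group, and C8 bears the carbonyl oxygen and one hydrogen.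

How many molecules come in? One, and two leave. Which atoms take part? Follow the bonds round and you meet C1, N4, N2 and C8 in turn; at the saddle point these reacting atoms form a ring of four atoms. Does any other bond change? Yes: C1-N4 rises to a double bond. Does a hydrogen change its place? Count them and you find that none does.

What do you have at the end? One product is an imine: the new double bond joins C1, with its two hydrogens, to N4, with its methyl group. The other is a formyl hydrazide: C8, with its oxygen and hydrogen, now stands on N2, which keeps its hydrogen and its amino group.

The geometries come from B3LYP-D3(BJ)/def2-SVP; the barriers, electronic energies in the gas phase, count from the minimum at the reactant end of the path. -1.0 kcal/mol: by so much this step's barrier moves from M06-2X/def2-TZVP, 56.6 kcal/mol, to ωB97M-V/def2-TZVP, 55.6 kcal/mol. Over 48 steps of the class, computed alike, that change has a median of -1.0 kcal/mol; its middle eight tenths run from -1.9 kcal/mol to 0.0 kcal/mol: this step lies inside that span. The barrier at M06-2X/def2-TZVP with the class's median added came within 1.0 kcal/mol of the barrier at ωB97M-V/def2-TZVP in eight of ten or more of these steps: allow for as much on a next step of the class. For this step the sum is 55.6 kcal/mol and the barrier at ωB97M-V/def2-TZVP 55.6 kcal/mol: 0.0 kcal/mol apart, within the allowance; taken as it is, the barrier at M06-2X/def2-TZVP misses that at ωB97M-V/def2-TZVP by 1.0 kcal/mol; this step is one of the 48 steps counted.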